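Which bonds change in this azide, and what stands at the atoms that react?

Let us begin with the drawing, where the labels mark the reacting atoms: `COC(=O)c1ccc(/[CH:3]=[CH:2]\[CH2:5][N:6]=[N+:8]=[N-:7])cc1>>COC(=O)c1ccc([C@H:3]([CH:2]=[CH2:5])[N:7]=[N+:8]=[N-:6])cc1`.

The step drawn here, read from left to right, is a [3,3]-sigmatropic shift of an allylic azide (Winstein rearrangement).

The molecule on the left, `COC(=O)c1ccc(/[CH:3]=[CH:2]\[CH2:5][N:6]=[N+:8]=[N-:7])cc1`, has a benzene ring carrying two groups para to each other: a methyl ester group and a three-carbon chain. C3 is the chain atom bonded to the ring. It bears one hydrogen and is double-bonded to C2, which also bears one hydrogen. The ring and C5 stand cis across that double bond. C5 is a methylene carbon, and it holds the azide group through N6. Along that group the drawing runs from N6 to the central N8, with its formal plus charge, and on to the terminal N7, with its formal minus charge.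

The molecule on the right, `[CH2:5]=[CH:2][C@H:3]([N:7]=[N+:8]=[N-:6])c1ccc(C(=O)OC)cc1`, is an isomer of the first. Its azide group stands on C3, bonded there through N7, and N6 is now the terminal nitrogen with the formal minus charge. C3 holds four different groups, namely the ring, a hydrogen, N7 and C2, and the drawing gives it one configuration. C5 is now the methylene end of a terminal vinyl group, with C2 as its neighbour.

Reading across the arrow, N7-C3 is the new bond and N6-C5 is lost. C5-C2 rises to a double bond, and C2-C3 drops to a single bond.

All energies are electronic energies in the gas phase; both levels are run on one set of geometries, from B3LYP-D3(BJ)/def2-SVP; a reaction energy is the difference between the reactant and the product, each at its lowest located minimum.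

The reaction energy of this step is 3.1 kcal/mol at B3LYP-D3(BJ)/def2-SVP, 0.9 kcal/mol at ωB97M-V/def2-TZVP; that is a shift of -2.2 kcal/mol.

Within the class, over 108 counted steps, the shift has a median of -1.6 kcal/mol, eight of ten from -2.5 kcal/mol to -0.5 kcal/mol; this step, one of those counted, lies inside that span.

For a further step in this class, its reaction energy at B3LYP-D3(BJ)/def2-SVP less 1.6 kcal/mol stands for the one at ωB97M-V/def2-TZVP; the margin is 1.1 kcal/mol, that span's farthest reach from its median; it is the shift's spread that the margin measures: how near either level comes to the true value is another matter.

For this step the rule yields 3.1 kcal/mol less 1.6 kcal/mol, that is 1.5 kcal/mol; the calculation at ωB97M-V/def2-TZVP has 0.9 kcal/mol, a gap of 0.6 kcal/mol, inside the margin.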